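`COC(=O)[c:7]1[n:4][n:6][n:1](C2CC2)[n:8]1`

C7-N4 and N1-N6 are the two bonds you have to break, and you can see both in the reaction as drawn: `COC(=O)[c:7]1[n:4][n:6][n:1](C2CC2)[n:8]1>>COC(=O)[C:7]#[N+:8][N-:1]C1CC1.[N:4]#[N:6]`. As drawn, from left to right, this step is a loss of dinitrogen from a 2-substituted tetrazole to a nitrile imine. What do you have on the left? One molecule, a tetrazole: a five-membered aromatic ring of one carbon and four nitrogens. Read the ring by its labels and it runs C7, N4, N6, N1, N8 and closes back on C7. Which groups sit at the reacting atoms? C7 carries a methyl ester group, and N1 carries a cyclopropyl group. Make both cuts, and what do you have on the right? Two molecules. One is dinitrogen, `[N:4]#[N:6]`, built from N4 and N6, with N6-N4 drawn as a triple bond. The other is the open-chain nitrile imine `COC(=O)[C:7]#[N+:8][N-:1]C1CC1`, where C7-N8 is drawn as a triple bond and N8-N1 as a single bond. In that chain N8 bears a formal positive charge and N1 a formal negative charge. The two charges cancel, so this molecule is neutral overall, as the tetrazole is. Is any bond new on the product side? You will find none between atoms that were apart in the ring: N4 and N6 were already neighbours, as were C7 and N8, and N8 and N1. The class is one in which one molecule becomes two; a reaction energy here is the product side's energy less the reactant side's, taken between the separate, relaxed molecules of the two sides; a single level serves throughout, B3LYP-D3(BJ)/def2-SVP in the gas phase, for geometries and harmonic frequencies too. This step's reaction energy is 21.9 kcal/mol in electronic energy and 17.2 kcal/mol with zero-point energy: a correction of -4.7 kcal/mol. The correction is a change in zero-point energy, the energy that every vibration keeps even at absolute zero: two molecules made from one have fewer vibrations together than the one had. Over 8,144 computed steps of every class in which one molecule becomes two (up to 24 non-hydrogen atoms), the middle one of the corrections is -3.8 kcal/mol; four in five stay between -5.0 kcal/mol and -2.4 kcal/mol; without a class to go by, the estimate is the electronic reaction energy less 3.8 kcal/mol, give or take 1.4 kcal/mol. The 274 steps counted for this class have their median correction at -5.2 kcal/mol, and four in five of the corrections lie between -5.4 kcal/mol and -4.8 kcal/mol; the step told here stands over that range. To estimate the reaction energy with zero-point energy of a further step of this class, take 5.2 kcal/mol off its electronic reaction energy and allow 0.4 kcal/mol, that range's farthest reach from its median; the two margins come from how far the corrections scatter; the error of the level itself is in neither. On this step, by the count of molecules alone, 21.9 kcal/mol less 3.8 kcal/mol gives 18.1 kcal/mol, 0.9 kcal/mol from the computed 17.2 kcal/mol: inside the count's margin of 1.4 kcal/mol. By the class's median, 21.9 kcal/mol less 5.2 kcal/mol, the estimate for this step is 16.7 kcal/mol: a gap of 0.5 kcal/mol to the computed 17.2 kcal/mol, outside the class's margin of 0.4 kcal/mol; of the two the class's rule lands nearer.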